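Bonds to make and break in `CC(C)(C)[C-:5]([CH:1]=[CH2:9])[N+:6]#[C:4]C>>CC(C)(C)[C:5]1=[CH:1][CH2:9][C:4](C)=[N:6]1`: C4-C9 forms, and it is the one bond drawn as new. The step drawn here, read from left to right, is a 1,5-electrocyclisation of a C-vinyl nitrile ylide.

Every pair of atoms joined on the left stays joined on the right, so no bond breaks outright. The other changes are changes of bond order. C5-C1 rises to a double bond. C1-C9 drops to a single bond. C5-N6 is a single line in both drawings, yet it belongs among the bonds that change, by the computed bond orders.

Now the reactant, atom by atom. Its centre is C5, which carries the formal negative charge and has three neighbours: the quaternary carbon of the tert-butyl group, C1 and N6. C1 bears one hydrogen and is double-bonded to C9, the methylene end of the vinyl group. N6 carries the formal positive charge and is triple-bonded to C4, and C4 bears a methyl group. So the open chain runs C9, C1, C5, N6, C4, with the methylene carbon at one end and the methyl-bearing carbon at the other.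

The product has no formal charges. Joining the two ends of that chain gives a ring of five atoms, four carbons and one nitrogen. In that ring, C9 is a methylene joined to C1 and C4. C1 keeps its one hydrogen and is drawn doubly bonded to C5. C5 still bears the tert-butyl group, and C4 still bears its methyl group and is drawn doubly bonded to N6.

For my notes, what sits on or next to the reacting atoms: a tert-butyl group on C5, which is bonded to both C1 and N6; a methyl group on C4, one end of the new bond; hydrogens on C1 and C9, with two of them on C9, the other end of the new bond.

A bond's progress is the share made of its change in Wiberg bond order from end to end of the path; the energies, electronic, in the gas phase, at B3LYP-D3(BJ)/def2-SVP, count from the minimum at the reactant end of the path. 12.1 kcal/mol is the barrier, -45.0 kcal/mol the reaction energy. The saddle point in numbers: C4-C9 2.41 Å (bond order 0.32). There the forming bond has come 25% of its way; in its class, 66 steps computed alike, the median is 25% and eight of ten lie between 24% and 25%: this step lies at the upper edge of that span, within a point of its end. These steps split at their median reaction energy, -42.9 kcal/mol: the more downhill half has its saddle points at a median of 24%, the other half at 25%: within a point of each other: in this class the two halves do not part; this step is of the more downhill half. Beside two other classes computed alike, from the most downhill on, each with its median reaction energy and the median of how far the bonds have come at its saddle points: this step's class, 66 steps: -42.9 kcal/mol, 25%; a rearrangement of an isocyanide to a nitrile, 195 steps: -19.3 kcal/mol, 61%; a [2+2] cycloreversion of a beta-lactam to an alkene and an isocyanate, 36 steps: +13.8 kcal/mol, 66%. In this step's class the bonds have come within one point of the class's median in eight of ten or more of the steps: so much to allow for on a next step of the class. B3LYP-D3(BJ)/def2-SVP puts this step's reaction energy too high: on the same geometries ωB97M-V/def2-TZVP gives -53.7 kcal/mol. At ωB97M-V/def2-TZVP the median reaction energy for this step's class would be about -51 kcal/mol in place of -42.9 kcal/mol.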